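What can be read off `Clc1ccc(/[CH:7]=[CH:9]/[CH2:5][O:6][CH:4]=[CH2:3])cc1` before any energy is asked for? O6 links the methylene C5 to the vinyl group made of C4 and C3. C5 is bonded to C9, and C9 is doubly bonded to C7, which bears the para-chlorophenyl ring. In the product `Clc1ccc([C@@H:7]([CH2:3][CH:4]=[O:6])[CH:9]=[CH2:5])cc1` C7 is tetrahedral and carries the ring, the new vinyl group and the chain that ends in the aldehyde. C3-C7 forms and O6-C5 breaks. C4-O6 rises to a double bond, as does C5-C9. C3-C4 drops to a single bond, as does C9-C7. At the saddle point the reacting atoms form a ring of six atoms, in the boat shape.

How high would the climb be, judged from the structures alone? The forecaster reasoned that the aryl group on C7 would stabilise the character developing there, and that losing the conjugation of arene and alkene would cost something in return. It reasoned that the boat should suffer from eclipsing and a flagpole-type contact, and should therefore lie above the chair. For the reaction energy, the forecaster expected a marked release from trading a carbon-carbon double bond for a carbonyl group, and expected the lost conjugation to temper it.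

Which convention has to be fixed before a number means anything? Here what follows is electronic energy at ωB97M-V/def2-TZVP on geometries from B3LYP-D3(BJ)/def2-SVP in the gas phase wherever nothing else is named, with each barrier counted from the reactant at its lowest located minimum. The saddle point then shows a barrier in electronic energy above the reactant at its lowest located minimum at ωB97M-V/def2-TZVP//B3LYP-D3(BJ)/def2-SVP in the gas phase that comes to 37.9 kcal/mol. On that height, the blind forecast of 33.5 kcal/mol for the barrier in electronic energy above the reactant at its lowest located minimum at ωB97M-V/def2-TZVP//B3LYP-D3(BJ)/def2-SVP in the gas phase lies 4.4 kcal/mol under the calculated value. The blind forecast of -18.0 kcal/mol for the reaction energy in electronic energy between the separate, relaxed molecules of the two sides at ωB97M-V/def2-TZVP//B3LYP-D3(BJ)/def2-SVP in the gas phase lies 3.7 kcal/mol under the calculated value.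

What does the choice of energy do to this number? Zero-point energy is the vibrational energy that a molecule keeps even in its lowest vibrational state. As the next kind, going from electronic energy to electronic energy with zero-point energy at B3LYP-D3(BJ)/def2-SVP in the gas phase lowers the barrier, counted from the reactant at its lowest located minimum, by 1.8 kcal/mol. For the thermal terms, going from electronic energy to enthalpy at B3LYP-D3(BJ)/def2-SVP in the gas phase lowers the barrier, counted from the reactant at its lowest located minimum, by 2.1 kcal/mol. With harmonic frequencies throughout, going from electronic energy to free energy (harmonic, 1 atm) at B3LYP-D3(BJ)/def2-SVP in the gas phase moves the barrier, counted from the reactant at its lowest located minimum, by 0.8 kcal/mol, which counts as about the same. Treating the low modes separately, the calculation arrives at a barrier in free energy (low modes after Grimme, 1 atm) above the reactant at its lowest located minimum at ωB97M-V/def2-TZVP//B3LYP-D3(BJ)/def2-SVP in the gas phase that comes to 36.7 kcal/mol. At the other standard state one finds a barrier in free energy (low modes after Grimme, 1 M) above the reactant at its lowest located minimum at ωB97M-V/def2-TZVP//B3LYP-D3(BJ)/def2-SVP in the gas phase that comes to 36.7 kcal/mol.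

And from where is the count taken? With another starting point the same saddle point has a barrier in electronic energy above the minimum at the reactant end of the path at ωB97M-V/def2-TZVP//B3LYP-D3(BJ)/def2-SVP in the gas phase that comes to 37.1 kcal/mol.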